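The step under discussion is `C/[CH:9]=[CH:1]\[CH2:6][O:5]/[CH:8]=[CH:2]/c1ccc(Cl)cc1>>C[C@H:9]([CH:1]=[CH2:6])[C@@H:2](c1ccc(Cl)cc1)[CH:8]=[O:5]`. On the left, a methyl group sits on C9, at the far end of the carbon-carbon double bond of the allylic fragment, and C1 next to it carries only hydrogen. C6 is a methylene carbon joined to the ether oxygen O5. On the other side of that oxygen stands C8, doubly bonded to C2, and C2 carries an aryl ring with chlorine in the para position. On the right, C2 and C9 are directly bonded: C2 holds the aryl ring and the formyl group, and C9 holds the methyl group and a vinyl group.

As drawn, from left to right, this step is a Claisen-type [3,3]-sigmatropic rearrangement of an allyl vinyl or allyl aryl ether, sulfide or amine. In the drawing, C2-C9 forms and O5-C6 breaks. C8-O5 rises to a double bond, and so does C6-C1. C2-C8 drops to a single bond, and so does C1-C9. At the saddle point the reacting atoms form a ring of six atoms, in a chair.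

How high is that saddle point? And what happens to the number when the kind of energy or the method changes while the structures stay the same?

The setting, unless another is named: electronic energy, ωB97M-V/def2-TZVP//B3LYP-D3(BJ)/def2-SVP, the gas phase, with a barrier measured from the reactant at its lowest located minimum. In this setting the saddle point has a barrier of 31.0 kcal/mol above the reactant at its lowest located minimum, in electronic energy at ωB97M-V/def2-TZVP//B3LYP-D3(BJ)/def2-SVP in the gas phase.

Now the kind of energy. With zero-point energy included, the step has a barrier of 29.5 kcal/mol above the reactant at its lowest located minimum, in electronic energy with zero-point energy at ωB97M-V/def2-TZVP//B3LYP-D3(BJ)/def2-SVP in the gas phase. Taken as enthalpy, the same saddle point has a barrier of 29.0 kcal/mol above the reactant at its lowest located minimum, in enthalpy at ωB97M-V/def2-TZVP//B3LYP-D3(BJ)/def2-SVP in the gas phase. Taken as free energy, it has a barrier of 31.5 kcal/mol above the reactant at its lowest located minimum, in free energy (harmonic, 1 atm) at ωB97M-V/def2-TZVP//B3LYP-D3(BJ)/def2-SVP in the gas phase. A separate treatment of the low modes gives a barrier of 30.5 kcal/mol above the reactant at its lowest located minimum, in free energy (low modes after Grimme, 1 atm) at ωB97M-V/def2-TZVP//B3LYP-D3(BJ)/def2-SVP in the gas phase.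

One further choice remains. For a dissolved species, the standard state of a free energy is the reference concentration to which that free energy is referred. On such a reference, the harmonic treatment gives a barrier of 31.5 kcal/mol above the reactant at its lowest located minimum, in free energy (harmonic, 1 M) at ωB97M-V/def2-TZVP//B3LYP-D3(BJ)/def2-SVP in the gas phase. The low-mode treatment on the same reference gives a barrier of 30.5 kcal/mol above the reactant at its lowest located minimum, in free energy (low modes after Grimme, 1 M) at ωB97M-V/def2-TZVP//B3LYP-D3(BJ)/def2-SVP in the gas phase.

What becomes of the electronic barrier when only the method is exchanged? On the geometries optimised at B3LYP-D3(BJ)/def2-SVP, the saddle point's and those of the minima on both sides, the barrier in electronic energy above the reactant at its lowest located minimum in the gas phase comes to 24.8 kcal/mol at B3LYP-D3(BJ)/def2-SVP, 29.4 kcal/mol at B3LYP/6-31G(d), 23.3 kcal/mol at B3LYP-D3(BJ)/def2-TZVP, 29.5 kcal/mol at ωB97X-D/6-311+G(d,p) and 31.0 kcal/mol at ωB97M-V/def2-TZVP.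

Each of these values can also be read against the method that supplied the geometries. In one case, set against B3LYP-D3(BJ)/def2-SVP, B3LYP/6-31G(d)//B3LYP-D3(BJ)/def2-SVP raises the barrier, counted from the reactant at its lowest located minimum, by 4.6 kcal/mol; both barriers are in electronic energy in the gas phase. In a second case, set against B3LYP-D3(BJ)/def2-SVP, B3LYP-D3(BJ)/def2-TZVP//B3LYP-D3(BJ)/def2-SVP lowers the barrier, counted from the reactant at its lowest located minimum, by 1.5 kcal/mol; both barriers are in electronic energy in the gas phase. In a third, set against B3LYP-D3(BJ)/def2-SVP, ωB97X-D/6-311+G(d,p)//B3LYP-D3(BJ)/def2-SVP raises the barrier, counted from the reactant at its lowest located minimum, by 4.7 kcal/mol; both barriers are in electronic energy in the gas phase.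

Where does the step lead? The step has a reaction energy that comes to -8.8 kcal/mol between the minima at the two ends of the path, in electronic energy at B3LYP-D3(BJ)/def2-SVP in the gas phase. The step also has a reaction energy that comes to -12.3 kcal/mol between the minima at the two ends of the path, in electronic energy at ωB97M-V/def2-TZVP//B3LYP-D3(BJ)/def2-SVP in the gas phase.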